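My step is this one: `C[C:5]1=[C:1](C)[C@@H:8](C)[C:9]1=O>>C[C:5](/[C:1](C)=[CH:8]/C)=[C:9]=O`.

C9-C8 breaks. That is the one bond lost outright, and no bond forms between atoms that were apart. C9-C5 rises to a double bond. C1-C8 rises to a double bond. C5-C1 drops to a single bond. I check the atoms once more. The reactant holds a four-membered ring of C5, C1, C8 and C9. C9 carries the doubly bonded oxygen. C5 and C1 each carry a methyl group, and C8 carries a methyl group and a hydrogen. In the product that ring is gone: an open chain runs from C8 through C1 and C5 to C9, and C9 keeps its oxygen. As drawn, from left to right, this step is an electrocyclic ring opening of a cyclobutenone to a vinylketene.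

I fix my ground before any number. The saddle point and the minima on both sides were optimised at B3LYP-D3(BJ)/def2-SVP, and I keep those structures. Each other level is a single point on them. Two questions stay open. What does each other level do to the barrier? And where does each barrier then stand? What follows is electronic energy at B3LYP-D3(BJ)/def2-SVP in the gas phase wherever nothing else is named, with each barrier counted from the reactant at its lowest located minimum.

Shifts go ahead of barriers. I begin with the change of basis set alone. In electronic energy in the gas phase, the change from B3LYP-D3(BJ)/def2-SVP to B3LYP-D3(BJ)/6-31G(d)//B3LYP-D3(BJ)/def2-SVP moves the barrier, counted from the reactant at its lowest located minimum, by 0.4 kcal/mol, which counts as about the same. Now I change both functional and basis set. In electronic energy in the gas phase, the change from B3LYP-D3(BJ)/def2-SVP to M06-2X/6-311+G(d,p)//B3LYP-D3(BJ)/def2-SVP raises the barrier, counted from the reactant at its lowest located minimum, by 2.7 kcal/mol. One change remains. In electronic energy in the gas phase, the change from B3LYP-D3(BJ)/def2-SVP to ωB97M-V/def2-TZVP//B3LYP-D3(BJ)/def2-SVP raises the barrier, counted from the reactant at its lowest located minimum, by 3.3 kcal/mol.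

Now the barriers themselves, in the same order of levels. I start where the structures were found, and the calculation has a barrier in electronic energy above the reactant at its lowest located minimum at B3LYP-D3(BJ)/def2-SVP in the gas phase that comes to 27.7 kcal/mol. Next I write down a barrier in electronic energy above the reactant at its lowest located minimum at B3LYP-D3(BJ)/6-31G(d)//B3LYP-D3(BJ)/def2-SVP in the gas phase that comes to 28.0 kcal/mol. Then comes a barrier in electronic energy above the reactant at its lowest located minimum at M06-2X/6-311+G(d,p)//B3LYP-D3(BJ)/def2-SVP in the gas phase that comes to 30.3 kcal/mol. The final entry is a barrier in electronic energy above the reactant at its lowest located minimum at ωB97M-V/def2-TZVP//B3LYP-D3(BJ)/def2-SVP in the gas phase that comes to 31.0 kcal/mol.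

That leaves the two ends of the step. How far apart do the reactant and the product lie? I take the levels in the same order again. The computed answer opens with a 3.6 kcal/mol reaction energy in electronic energy between the separate, relaxed molecules of the two sides at B3LYP-D3(BJ)/def2-SVP in the gas phase. Beside it I set a 4.6 kcal/mol reaction energy in electronic energy between the separate, relaxed molecules of the two sides at B3LYP-D3(BJ)/6-31G(d)//B3LYP-D3(BJ)/def2-SVP in the gas phase. Then I note a 3.8 kcal/mol reaction energy in electronic energy between the separate, relaxed molecules of the two sides at M06-2X/6-311+G(d,p)//B3LYP-D3(BJ)/def2-SVP in the gas phase. I close with a 5.5 kcal/mol reaction energy in electronic energy between the separate, relaxed molecules of the two sides at ωB97M-V/def2-TZVP//B3LYP-D3(BJ)/def2-SVP in the gas phase.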